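The bonds stay put on both sides of this step: every atom keeps its partners, and start and end are drawn alike. Here is the molecule: `C/C(=N\O)c1ccc(S(=O)(=O)c2cc(F)c[c:1]([C@:8]3([O:9]C)[CH2:4][C@H:2]([CH3:3])[O:7][CH2:6][CH2:5]3)c2)cc1` The moving part is the six-membered ring C5-C6-O7-C2-C4-C8, with O7 as its ring oxygen. C2 carries the methyl group C3, and C8 carries both the methoxy oxygen O9 and the aryl carbon C1. Further out sit the fluorine on that aryl ring, the sulfonyl bridge, another aryl ring and the oxime at the far end. What happens here is a tetrahydropyran ring leaving its chair. The ring starts as a chair and ends as a twist-boat. Both energies and geometries were taken from OrbMol v2 (a neural network potential). In the chair, C3 on C2 is axial, O9 on C8 is equatorial and C1 on C8 is axial.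

The forecaster looked at the drawing and saw a strained chair: C2 and C8 were related across C4, which put the methyl group C3 and the aryl ring on C1 on the same ring face. Turning the aryl face toward the methyl group seemed to ease that contact only in part, and the aryl ring also met a ring hydrogen on the C6 side, while the ring oxygen O7, lacking an axial hydrogen, was mistakenly thought to give back a little room, though an axial hydrogen there would lie on the ring face opposite the methyl and aryl groups. The forecaster took the bare oxygen ring as the reference, both for its half-chair-like transition state and for its twist-boat. The motion splayed C3 and C1 apart as C4 and its neighbours turned, so the forecaster counted strain released along the path. Only part of that relief was credited at the barrier, because ring-bond eclipsing peaked there and the crowded quaternary C8 stiffened the torsions around it. O9 was judged to add gauche costs of modest size, and the sulfonyl and oxime groups were dismissed as remote. The forecaster therefore settled on a barrier well under the parent ring's and a twist-boat only slightly above the start, with most of the twist penalty repaid by the lost diaxial clash.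

Time to set that reasoning beside the calculation. Energies are gas-phase electronic energy, counted from the first minimum. Leaving the chair takes an 8.3 kcal/mol barrier. The path was followed from a single initial conformer. The forecast of 8.0 kcal/mol for the barrier lay 0.3 kcal/mol too low. The end lies 2.0 kcal/mol above the start. For the end minus the start the guess, 2.0 kcal/mol, equals what was computed. The twist-boat sits behind a return barrier of 6.3 kcal/mol. At the saddle point the ring's puckering amplitude comes to 0.51 Å; it is 0.54 Å in the chair and 0.75 Å in the twist-boat. The potential was fitted to ωB97M-V in def2-TZVPD. A chair with an axial group need not be the lower of the ring's two chairs. The step ends short of the opposite chair, which was not calculated.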